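The step is drawn as `C[C:11]1=[C:4](c2ccoc2)[CH2:1][CH:10]=[CH:6][CH2:3]1>>C[c:11]1[c:4](-c2ccoc2)[cH:1][cH:10][cH:6][cH:3]1.[H][H]`. The step drawn here, read from left to right, is a loss of dihydrogen from a cyclohexa-1,4-diene to an arene. The diene is a six-membered carbon ring with two substituents. A methyl group stands on C11 and a furan ring on the neighbouring carbon C4; the furan ring is joined through a carbon one atom removed from its oxygen. C4 and C11 share one of the two ring double bonds, and C6 and C10 share the other. C1 and C3 are the two methylene groups of the ring, and two ring carbons lie between them on either side. C1 stands next to C4, the carbon with the furan ring, and to C10; C3 stands next to C11, the carbon with the methyl group, and to C6. Neither methylene carbon bears a substituent, and H1 on C1 and H3 on C3 are the hydrogens that react. The product side holds two molecules. One is dihydrogen, and H1-H3 is its new bond. The other is the arene, a benzene ring with the methyl group on C11 and the furan ring on C4. The bonds that are gone are H1-C1 and C3-H3, and C1 and C3 each bear one hydrogen in the arene. The energies are electronic, in the gas phase; by reaction energy is meant the difference between the separate, relaxed molecules of the two sides; both levels are run on one set of geometries, from B3LYP-D3(BJ)/def2-SVP. From B3LYP/def2-SVP to B3LYP-D3(BJ)/def2-SVP this step's reaction energy goes from -2.6 kcal/mol to -1.3 kcal/mol: a shift of +1.3 kcal/mol. For this class (117 counted steps), the median shift is +1.3 kcal/mol and eight of ten fall between +1.2 kcal/mol and +1.9 kcal/mol; among those counted, this step lies inside that span. For a further step in this class, the class's rule gives that step's reaction energy at B3LYP-D3(BJ)/def2-SVP as the one at B3LYP/def2-SVP plus 1.3 kcal/mol; 0.6 kcal/mol is the margin, as far as that span reaches from the median; what the margin covers is the shift's spread among the counted steps, not the error of either level. On this step -2.6 kcal/mol plus 1.3 kcal/mol gives -1.3 kcal/mol, which is the value computed at B3LYP-D3(BJ)/def2-SVP to the tenth.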